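At the reactant end of the path stands `C[CH:3](C[CH:4]=[O:9])[C:8](=O)[NH2:1]`, an open chain that carries an aldehyde group at one terminus and a primary amide group on C3. C3 bears a methyl group, the amide carbon C8 and a methylene group, and that methylene group links C3 to the aldehyde carbon C4. The products are `C[CH:3]1C[CH:4]1[OH:9]`, a cyclopropane ring with a methyl and a hydroxyl group, and `O=[C:8]=[NH:1]`. Reading the two sides against each other gives the bonds that change. C3-C4 forms and closes the three-membered ring. C3-C8 breaks and releases the amide carbon with its oxygen and nitrogen. H1 leaves the nitrogen, so that N1-H1 breaks, and it arrives at the aldehyde oxygen, where O9-H1 forms. C4-O9 drops to a single bond, and C8-N1 rises to a double bond. At the transition state the reacting atoms N1, H1, O9, C4, C3 and C8 form a ring of six atoms.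

Several things are open. How high does the energy stand along the way? Where on the path does the transition state lie? Does the hydrogen move while the carbon skeleton changes, or in a separate phase?

Two conventions are needed: by bond order is meant the Wiberg bond order in the IAO basis, by charge the IAO charge, and the level is B3LYP-D3(BJ)/def2-SVP in the gas phase and the energies are given in electronic energy, unless something else is named; a barrier is counted from the minimum at the reactant end of the path.

The place to look at now is the pair of bonds at C3, beside the position of H1 between nitrogen and oxygen: at 24% of the stretch of the path in which the bonds change the electronic energy at B3LYP-D3(BJ)/def2-SVP in the gas phase is 45.6 kcal/mol above the minimum at the reactant end of the path, with C3-C4 at 2.05 Å (bond order 0.16), O9-H1 at 1.62 Å (0.10), C3-C8 at 1.93 Å (0.70), N1-H1 at 1.02 Å (0.79).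

The location of the saddle point is the next question, and the transition state comes at 53% of the stretch of the path in which the bonds change. The computed climb to it is a 66.3 kcal/mol barrier in electronic energy above the minimum at the reactant end of the path at B3LYP-D3(BJ)/def2-SVP in the gas phase. A single-point energy on the same geometry gives a 69.1 kcal/mol barrier in electronic energy above the minimum at the reactant end of the path at ωB97M-V/def2-TZVP//B3LYP-D3(BJ)/def2-SVP in the gas phase.

Beyond the saddle point the attention goes to the same four contacts again, above all to which heavy atom now holds H1 and to the distance between C3 and the departing carbon: at 76% of the stretch of the path in which the bonds change the electronic energy at B3LYP-D3(BJ)/def2-SVP in the gas phase is 56.3 kcal/mol above the minimum at the reactant end of the path, with C3-C4 at 1.69 Å (bond order 0.76), O9-H1 at 1.00 Å (0.70), C3-C8 at 2.35 Å (0.12), N1-H1 at 1.61 Å (0.17).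

There remains the question of the timing of the hydrogen transfer against the ring closure. In the calculation, along the path N1-H1 and C3-C4 change together.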